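Bonds that change in `CO[C@H:4]1[C:1](=O)[CH:8]=[C:2]1C1CC1>>CO/[CH:4]=[C:2](\C1CC1)[CH:8]=[C:1]=O`: C1-C4 breaks, C1-C8 rises to a double bond, C2-C4 rises to a double bond, and C8-C2 drops to a single bond. Nothing new forms between atoms that were unbonded, and no hydrogen moves. One molecule in, one molecule out, so this is an isomerisation.

Reading the left side: a four-membered ring of C1, C8, C2 and C4. C1 is the carbonyl carbon. C8 carries one hydrogen and has its double bond to C2. C2 carries the cyclopropyl group. C4 is the saturated ring carbon, with one hydrogen and the methoxy group, and it is the stereocentre. So this is a cyclobutenone with the methoxy group next to the carbonyl.

Reading the right side: the ring is open and the chain runs C4, C2, C8, C1, then the oxygen. C1 now has two neighbours, C8 and the oxygen, with double bonds to both: a ketene. C4 and C2 make up an enol ether unit, with the methoxy group on C4. C2 keeps the cyclopropyl group, which stays intact on both sides. The stereocentre at C4 is gone; in its place the product as drawn has the methoxy group and the cyclopropyl group cis across C2-C4.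

Bookkeeping: the reactant has two double bonds, the C8-C2 one and the carbonyl. The product has three: C2-C4, C1-C8 and the carbonyl. One ring single bond is traded for one double bond, and the old double bond has shifted along the chain.

How high is the barrier for this opening?

Energies are electronic, at B3LYP-D3(BJ)/def2-SVP; the barrier is counted from the minimum at the reactant end of the path; each number in a solvent rests on single points at the gas-phase geometries and is set against the gas phase; 0.5 kcal/mol or less counts as about the same. For this opening the calculation gives a barrier of 20.9 kcal/mol in the gas phase. In acetonitrile the conductor-like model raises the barrier by 1.1 kcal/mol and SMD raises it by 1.4 kcal/mol. In toluene the conductor-like model raises the barrier by 0.6 kcal/mol and SMD raises it by 1.0 kcal/mol. Between the two solvents in the conductor-like model the barrier differs by 0.5 kcal/mol, which counts as about the same. Charges are IAO charges. The labelled atoms are, as drawn, C1 the carbonyl carbon, C2 the ring carbon bearing the cyclopropyl group, C4 the ring carbon bearing the methoxy group and C8 the ring carbon bearing hydrogen; C1-C4 breaks, C1-C8 and C2-C4 rise to double bonds, and C8-C2 drops to a single bond. At the transition state the labelled atoms bear about as much charge, signs aside, as at the reactant end of the path. Of every 100 steps computed alike whose labelled atoms bear about as much charge, signs aside, at the transition state, acetonitrile in the conductor-like model lowers the barrier in 51, leaves it about the same in 33 and raises it in 16: this step is one of the 16 with the higher barrier; in SMD acetonitrile raises this step's barrier.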